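At the reactant end of the path stand a diazo compound and a thiocarbonyl compound, and the reaction with its reacting atoms labelled runs `COC(=O)[C:7](C#N)=[N+:9]=[N-:8].CC[CH:4]=[S:6]>>CC[C@H:4]1[N:8]=[N:9][C@@:7](C#N)(C(=O)OC)[S:6]1`. As drawn, from left to right, this step is a 1,3-dipolar cycloaddition of a diazo compound to a thiocarbonyl group. In the diazo compound, C7 carries an ester group and a cyano group and is double-bonded to N9, which bears the formal positive charge, while the terminal N8 bears the formal negative charge. In the thiocarbonyl compound, C4 carries an ethyl group and one hydrogen and is double-bonded to S6. At this end C7 and S6 stand in separate molecules, as do N8 and C4. In the drawn product C7 is bonded to S6 and N8 to C4, so a ring of five atoms closes, running C4, N8, N9, C7, S6. Two bonds form, C7-S6 and N8-C4. C7-N9 drops to a single bond, and S6-C4 drops to a single bond as well. The ester and cyano groups stay on C7, the ethyl group stays on C4, and both C4 and C7 are stereocentres in the ring as drawn. The formal charges on N9 and N8 are absent from the drawn ring.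

The setting, unless another is named: electronic energy, B3LYP-D3(BJ)/def2-SVP, the gas phase, with a barrier measured from the complex of the two partners. The bond orders are of Wiberg's kind, in the IAO basis. Where on the path does the transition state lie? The transition state lies at 46% of the stretch of the path in which the bonds change. The atom pairs to look at there are C7 with S6 and N8 with C4, and once 46% of the stretch of the path in which the bonds change lies behind, the electronic energy at B3LYP-D3(BJ)/def2-SVP in the gas phase has come to 15.1 kcal/mol above the complex of the two partners; C7-S6 measures 2.44 Å (bond order 0.33), N8-C4 measures 2.09 Å (0.40). How high is the climb to that point? The climb comes out as a 15.1 kcal/mol barrier at B3LYP-D3(BJ)/def2-SVP in the gas phase, in electronic energy, above the complex of the two partners. Beside it stands a 17.7 kcal/mol barrier at ωB97M-V/def2-TZVP//B3LYP-D3(BJ)/def2-SVP in the gas phase, in electronic energy, above the complex of the two partners. Is the transition state early or late? At the transition state the two forming bonds stand, on average, at 37% of their change in bond order; under 40% counts as early and over 60% as late, so it is early; the per cent of the stretch measures something else, the place on the way. Along the path the bonds change in one stage.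

Then the bonds to read are again C7-S6 and N8-C4, and once 100% of the stretch of the path in which the bonds change lies behind, the electronic energy at B3LYP-D3(BJ)/def2-SVP in the gas phase has come to 9.1 kcal/mol below the complex of the two partners; C7-S6 measures 1.97 Å (bond order 0.87), N8-C4 measures 1.49 Å (0.98). At 100% of that stretch the path is not yet at its end: the energy there lies 3.2 kcal/mol above the minimum at the product end of the path. The calculation gives a -12.3 kcal/mol reaction energy at B3LYP-D3(BJ)/def2-SVP in the gas phase, in electronic energy, between the minima at the two ends of the path. B3LYP-D3(BJ)/def2-SVP puts this step's reaction energy too high: on the same geometries ωB97M-V/def2-TZVP gives -19.5 kcal/mol.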